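`C[Se:6]c1ccc(C#N)cc1.FC(F)(F)[C:9](=[O:4])[O:3][OH:7]`

Four bonds have to be made or broken, Se6-O7, H7-O4, O7-H7 and O7-O3, and they stand in this drawing: `C[Se:6]c1ccc(C#N)cc1.FC(F)(F)[C:9](=[O:4])[O:3][OH:7]>>C[Se@@:6](c1ccc(C#N)cc1)=[O:7].FC(F)(F)[C:9]([OH:4])=[O:3]`. As drawn, from left to right, this step is an oxidation of a selenide to the selenoxide by a peracid. Two molecules go in. The first is `C[Se:6]c1ccc(C#N)cc1`, the selenide: Se6 carries a methyl group and a benzene ring, and that ring has a cyano group on the carbon opposite Se6. The second is `[O:4]=[C:9]([O:3][OH:7])C(F)(F)F`, the peracid: C9 carries a trifluoromethyl group, a double bond to O4 and a single bond to O3, and the chain runs on from O3 to O7 and ends in H7. Two molecules come out. One is `C[Se@:6](=[O:7])c1ccc(C#N)cc1`, the selenoxide, with the methyl group, the ring and O7 on Se6, and the drawing gives Se6 a stereo mark. The other is `[O:3]=[C:9]([OH:4])C(F)(F)F`, trifluoroacetic acid, with the trifluoromethyl group on C9. Se6-O7 is a new bond, drawn double. O7 passes from O3 to Se6, and O7-O3 is lost. H7 passes from O7 to O4: H7-O4 is a new bond and O7-H7 is lost. On C9, O3-C9 rises to a double bond and C9-O4 drops to a single bond. Se6 has two neighbours on the left of the arrow and three on the right. O7 has two neighbours on the left, O3 and H7, and Se6 as its one neighbour on the right. Reaction energies are differences between the separate, relaxed molecules of the two sides; the geometries come from B3LYP-D3(BJ)/def2-SVP and stay the same at both levels; the energies are electronic, in the gas phase. From B3LYP-D3(BJ)/def2-SVP to B3LYP-D3(BJ)/def2-TZVP this step's reaction energy goes from -26.4 kcal/mol to -33.2 kcal/mol: the reaction energy shifts by -6.8 kcal/mol. For this class (47 counted steps), the same change of level shifts the reaction energy by -7.0 kcal/mol in the median, by -7.6 kcal/mol to -5.8 kcal/mol in eight of ten; among those counted, this step lies inside that span. As to a further step of the class, take 7.0 kcal/mol off the value at B3LYP-D3(BJ)/def2-SVP, and the result estimates that step's reaction energy at B3LYP-D3(BJ)/def2-TZVP, allowing 1.2 kcal/mol, as far as that span reaches from the median; what the margin covers is the shift's spread among the counted steps, not the error of either level. This step by the rule: -26.4 kcal/mol less 7.0 kcal/mol comes to -33.4 kcal/mol; the value computed at B3LYP-D3(BJ)/def2-TZVP is -33.2 kcal/mol, 0.2 kcal/mol away, inside the margin; the rule aside, 6.8 kcal/mol separates the value at B3LYP-D3(BJ)/def2-SVP from the value at B3LYP-D3(BJ)/def2-TZVP.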